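`c1cc[c:8]([N+:6]#[C-:9])c(C2CC2)c1`

How much does it cost to carry the ring carbon C8 from N6 across to C9? Let us put the structures on the board and take our time. On the left we have `[C-:9]#[N+:6][c:8]1ccccc1C1CC1`: a benzene ring whose carbon C8 is bonded to N6, and N6 is triply bonded to the terminal carbon C9, with a formal plus on N6 and a formal minus on C9. On the right we have `[N:6]#[C:9][c:8]1ccccc1C1CC1`, where C8 is bonded to C9 and N6 is now the terminal atom. As drawn, from left to right, this step is a rearrangement of an isocyanide to a nitrile.

So we have one bond to make and one to lose: C8-C9 forms and C8-N6 breaks. The ring carbon next to C8 bears a cyclopropyl group, a three-membered ring, and we see that group drawn the same on both sides.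

That leaves us with some questions. Does the path pause at an intermediate? How long are the two bonds at the saddle point? How far has the change gone there? And how do the two atoms at the ends of the crossing share their charge?

We begin with the geometry, where the reactant has a C8-N6 distance of 1.38 Å at the reactant end of the path. The optimised saddle point has 1.63 Å for C8-C9 and 1.80 Å for C8-N6 at the transition state. At the other end of the path we find a C8-C9 distance of 1.44 Å at the product end of the path.

Now for how far the bonds have come. The bond orders are of Wiberg's kind, in the IAO basis and the charges are IAO charges. The saddle point carries a bond order of 0.70 for C8-C9 at the transition state and a bond order of 0.44 for C8-N6. On average the two forming and breaking bonds stand at 61% of their change in bond order. This is a late transition state, and the path runs in one stage.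

Next we look at the charges on the two end atoms. In the calculation the reactant has N6 with a charge of -0.10 e at the reactant end of the path and C9 with a charge of -0.09 e. The saddle point has N6 with a charge of -0.17 e at the transition state and C9 with a charge of -0.07 e.

Now we can return to our opening question: how high is the pass? Barriers are counted from the minimum at the reactant end of the path; unless something else is named they are given in enthalpy, in the gas phase, at B3LYP-D3(BJ)/def2-SVP. On the geometries optimised at B3LYP-D3(BJ)/def2-SVP, the saddle point's and those of the minima on both sides, the barrier in enthalpy above the minimum at the reactant end of the path in the gas phase comes to 40.3 kcal/mol at B3LYP-D3(BJ)/def2-SVP, 37.5 kcal/mol at B3LYP-D3(BJ)/def2-TZVP, 39.3 kcal/mol at PBE0-D3(BJ)/def2-SVP and 35.2 kcal/mol at ωB97M-V/def2-TZVP.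

What does a surrounding continuum do to that climb? Going from the gas phase to the SMD (solvation model based on density) continuum model of acetonitrile at B3LYP-D3(BJ)/def2-SVP, in electronic energy, moves the barrier, counted from the reactant at its lowest located minimum, by 0.5 kcal/mol, which counts as about the same.

And where does the step end? We arrive at a -19.2 kcal/mol reaction energy in enthalpy between the minima at the two ends of the path at B3LYP-D3(BJ)/def2-SVP in the gas phase.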